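Bonds to make and break come straight off the labels in `CC[N+:9](=[CH2:3])[O-:5].C/[CH:8]=[N:1]/C>>CC[N:9]1[CH2:3][N:1](C)[C@H:8](C)[O:5]1`. The step drawn here, read from left to right, is a 1,3-dipolar cycloaddition of a nitrone to an imine. C3-N1 and O5-C8 are new on the product side. C3-N9 drops to a single bond, and N1-C8 drops to a single bond. On the left stands the nitrone `[CH2:3]=[N+:9]([O-:5])CC`: N9 carries the ethyl group and a formal plus charge, C3 is a methylene end double-bonded to N9, and O5 is singly bonded to N9 with a formal minus charge. Its partner is the imine `C/[CH:8]=[N:1]/C`: C8 bears a methyl group and one hydrogen, and N1 bears a methyl group. On the right stands one uncharged molecule, `CC[N:9]1[CH2:3][N:1](C)[C@H:8](C)[O:5]1`, a saturated five-membered ring running N9, C3, N1, C8, O5 and back to N9. C8 is a stereocentre, drawn as one configuration. By reaction energy is meant the difference between the separate, relaxed molecules of the two sides; one set of geometries, optimised at B3LYP-D3(BJ)/def2-SVP, serves both levels; electronic energies in the gas phase are used throughout. At B3LYP-D3(BJ)/def2-SVP this step's reaction energy is -22.8 kcal/mol; at B3LYP-D3(BJ)/def2-TZVP it is -15.1 kcal/mol: the reaction energy shifts by +7.7 kcal/mol. Among the 73 steps counted for this class, the median shift is +7.7 kcal/mol, with eight of ten between +6.9 kcal/mol and +9.6 kcal/mol; this step, one of those counted, lies inside that span. For a further step of this class, the estimate of the reaction energy at B3LYP-D3(BJ)/def2-TZVP is the value at B3LYP-D3(BJ)/def2-SVP plus 7.7 kcal/mol; the margin is 1.9 kcal/mol, as far as that span reaches from the median; that margin is on the change of level alone. On this step -22.8 kcal/mol plus 7.7 kcal/mol gives -15.1 kcal/mol, which is the value computed at B3LYP-D3(BJ)/def2-TZVP to the tenth. B3LYP-D3(BJ)/def2-TZVP puts this step's reaction energy too high: on the same geometries ωB97M-V/def2-TZVP gives -25.8 kcal/mol.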